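`Fc1c(F)c(F)c([C:3]2([N+:1](=[O:8])[O-:2])CC[CH2:7]2)c(F)c1F`

Two reactions, and a sceptic starts with what they share. Both begin from a four-membered carbon ring. That ring carries a nitro group on C3 and a hydrogen, H7, on the neighbouring ring atom C7. Drawn out, the pentafluorophenyl member is `Fc1c(F)c(F)c([C:3]2([N+:1](=[O:8])[O-:2])CC[CH2:7]2)c(F)c1F>>[O:8]=[N:1][OH:2].Fc1c(F)c(F)c([C:3]2=[CH:7]CC2)c(F)c1F` and the methoxycarbonyl member is `COC(=O)[C:3]1([N+:1](=[O:8])[O-:2])CC[CH2:7]1>>COC(=O)[C:3]1=[CH:7]CC1.[N:1](=[O:8])[OH:2]`. In each, H7-C7 breaks, H7-O2 forms and C3-N1 breaks; C7-C3 rises to a double bond, the ring stays closed, and N1, O2, O8 and H7 leave as one small molecule.

One thing differs: the group on C3, pentafluorophenyl in one member and methoxycarbonyl in the other. It sits directly on a reacting atom, one that loses its bond to N1. What has to be known now? What does this one exchange do to the barrier? What do the reacting atoms look like at each transition state? And where does each step end?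

A barrier means nothing until its terms are fixed: unless something else is named, an energy here is an electronic energy at ωB97M-V/def2-TZVP on geometries from B3LYP-D3(BJ)/def2-SVP in the gas phase and a barrier is counted from the reactant at its lowest located minimum. In the calculation, going from the pentafluorophenyl member to the methoxycarbonyl member raises the barrier in electronic energy above the reactant at its lowest located minimum at ωB97M-V/def2-TZVP//B3LYP-D3(BJ)/def2-SVP in the gas phase by 3.9 kcal/mol, from 46.5 kcal/mol to 50.4 kcal/mol.

The atoms come next, and with them a convention: the charges are IAO charges and the bond orders are of Wiberg's kind, in the IAO basis, at B3LYP-D3(BJ)/def2-SVP. The group stands on C3. The bond to ask about next is C3-N1. What charge sits on each of its two ends at the transition state? On the carbon end, the charge on C3 at the transition state of the methoxycarbonyl member, 0.08 e, is more negative than that at the transition state of the pentafluorophenyl member, 0.12 e. On the nitrogen end, the charge on N1 at the transition state of the pentafluorophenyl member, 0.26 e, is more negative than that at the transition state of the methoxycarbonyl member, 0.29 e.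

How far has C3-N1 come, set against the two bonds to H7? In the pentafluorophenyl member, C3-N1 is further along than H7-O2 at the transition state of the pentafluorophenyl member, and C3-N1 is further along than H7-C7 at the transition state of the pentafluorophenyl member.

What of H7, C7 and O2, and how evenly do the bonds change? The two members are about the same in the mean share of their change in bond order that the three forming and breaking bonds have made, the charge on H7, the charge on C7, the charge on O2 and the synchronicity, all at the transition state. Where on the path does each transition state stand? The transition state is late in both members.

That leaves the end of the step, with the ring alkene and the small molecule apart. For these two ends, the reaction energy in electronic energy between the separate, relaxed molecules of the two sides at ωB97M-V/def2-TZVP//B3LYP-D3(BJ)/def2-SVP in the gas phase for the methoxycarbonyl member, 21.4 kcal/mol, is higher than that for the pentafluorophenyl member, 19.3 kcal/mol.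

A sceptic asks for the barriers once more, from the method that supplied the geometries. The barrier in electronic energy above the reactant at its lowest located minimum at B3LYP-D3(BJ)/def2-SVP in the gas phase for the pentafluorophenyl member, 42.0 kcal/mol, is lower than that for the methoxycarbonyl member, 46.4 kcal/mol.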